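`C[C@:5]12C[C@H](C(F)(F)F)[C@H:3]([CH:6]=[N:1]1)[N:4]=[N:8]2>>C[C:5]1=[N:1][CH:6]=[CH:3][C@@H](C(F)(F)F)C1.[N:4]#[N:8]`

`C[C@:5]12C[C@H](C3CC3)[C@H:3]([CH:6]=[N:1]1)[N:4]=[N:8]2>>C[C:5]1=[N:1][CH:6]=[CH:3][C@@H](C2CC2)C1.[N:4]#[N:8]`

The two reactions shown share their class: either one, taken from left to right as drawn, is a retro-Diels-Alder loss of dinitrogen from the bridged adduct of an azine and an alkene or allene.

Same frame in the trifluoromethyl member and the cyclopropyl member. Left-hand side: one bicyclic molecule, with three bridges of two atoms each between the bridgehead carbons C5 and C3. C5 carries the methyl group. One bridge is N8 and N4, double-bonded to each other; one is C6 and N1, also double-bonded; the third is an unlabelled methylene carbon on the C5 end and an unlabelled methine carbon on the C3 end. Right-hand side: two molecules, dinitrogen and a single ring of six atoms, one of them nitrogen.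

Two bonds break: C5-N8 and N4-C3. N8 and N4 are the dinitrogen on the right, and N8-N4 rises to a triple bond. The ring keeps its atoms and its bond orders shift: C5-N1 rises to a double bond, C3-C6 rises to a double bond, and C6-N1 drops to a single bond.

The group that differs: trifluoromethyl in one member, cyclopropyl in the other, on the unlabelled methine carbon. On the left that carbon is bonded to bridgehead C3, so the group stands next to an atom whose bonds change, on none of them itself. On the right the same carbon is bonded to C3, now an end of the C3-C6 double bond, and C5 lies further off, past the methylene.

In the solvent model no structure is relaxed again: reactants and products stand as optimised in the gas phase; lower means further towards the negative; at 1.0 kcal/mol or less apart, two reaction energies are too close to call; either member's reaction energy is a difference between the separate, relaxed molecules of the two sides: right-hand side less left-hand side; the reaction energies compared are electronic ones, from the single level B3LYP-D3(BJ)/def2-SVP.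

The reaction energies in the gas phase are -32.7 kcal/mol (the trifluoromethyl member) and -31.5 kcal/mol (the cyclopropyl member); the trifluoromethyl member's reaction energy is the lower of the two, by 1.2 kcal/mol.

For the reaction energy in a conductor-like polarizable continuum model of toluene the calculation returns -31.8 kcal/mol for the trifluoromethyl member and -30.0 kcal/mol for the cyclopropyl member: the trifluoromethyl member is lower in reaction energy by 1.8 kcal/mol.

The difference, the cyclopropyl member's reaction energy less the trifluoromethyl member's, is itself a reaction energy: that of a formal exchange, the cyclopropyl member's reaction run forwards and the trifluoromethyl member's run backwards.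

As the medium changes, the trifluoromethyl member's reaction energy shifts by +0.9 kcal/mol, the cyclopropyl member's by +1.5 kcal/mol; that takes the difference from +1.2 kcal/mol to +1.8 kcal/mol: a change of 0.6 kcal/mol.

For 416 counted pairs from 385 reactions of the class, signs aside, the median is 1.3 kcal/mol for a reaction energy's shift and 0.2 kcal/mol for a difference's change, and 0.4 kcal/mol bounds the change in eight pairs out of ten; ranking is possible in the gas phase for 191 pairs: in the conductor-like model of toluene the ranking comes out the same in 179, opposite in none, too close to call in 12; this pair was itself counted for the class.

If a pair is a new one of this class, take the difference as it stands in the gas phase and use that value in the conductor-like model of toluene: eight pairs out of ten stay within 0.4 kcal/mol; the ranking is kept in 179 of 191 ranked pairs; a difference changes by 0.2 kcal/mol in the median, a reaction energy on its own shifts by 1.3 kcal/mol: at least twice as much; the 0.4 kcal/mol reflects how the differences scatter, not how accurate the continuum model is.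

In this pair the difference changes by 0.6 kcal/mol, outside the rule's 0.4 kcal/mol; the ranking is the same both times: the trifluoromethyl member lies lower in the gas phase and in the conductor-like model of toluene.

How often such an estimate holds was counted on some computed cases of the class; for further cases it may hold less often.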